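`O=[C:8]1[CH2:5][C@@:6](c2ccccc2Cl)(C(F)(F)F)[O:7]1`

Two groups sit on C6 of this starting material, `O=[C:8]1[CH2:5][C@@:6](c2ccccc2Cl)(C(F)(F)F)[O:7]1`: a trifluoromethyl group and an ortho-chlorophenyl ring, the chlorine standing on the ring carbon next to the one joined to C6. Next door, C5 is a methylene carbon with two hydrogens. It links C6 to C8, a carbonyl carbon whose oxygen lies outside the ring. O7 closes the ring, joined to C8 on one side and C6 on the other, and the ring has four atoms. The whole step as drawn is `O=[C:8]1[CH2:5][C@@:6](c2ccccc2Cl)(C(F)(F)F)[O:7]1>>O=[C:8]=[CH2:5].FC(F)(F)[C:6](c1ccccc1Cl)=[O:7]`.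

As drawn, from left to right, this step is a [2+2] cycloreversion of a beta-lactone to a ketene and a carbonyl compound.

The product side holds two separate molecules. One is the ketene `O=[C:8]=[CH2:5]`, a row of two carbons and one oxygen, with C5 at the methylene end and C8 in the middle. The other is `FC(F)(F)[C:6](c1ccccc1Cl)=[O:7]`, an aryl trifluoromethyl ketone, with C6 as its carbonyl carbon and O7 as its carbonyl oxygen. Two ring bonds break: C5-C6 and O7-C8. C5-C8, a single bond in the ring, rises to a double bond in the ketene. C6-O7, also a single bond in the ring, rises to a double bond in the ketone. C6 is a stereocentre in the starting material, with four different partners; in the ketone it has three partners and is a stereocentre no longer.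

Reaction energies are differences between the separate, relaxed molecules of the two sides; all energies are electronic energies in the gas phase; both levels are run on one set of geometries, from B3LYP-D3(BJ)/def2-SVP. The reaction energy of this step is 36.7 kcal/mol at B3LYP-D3(BJ)/def2-SVP, 28.9 kcal/mol at B3LYP-D3(BJ)/def2-TZVP; that is a shift of -7.8 kcal/mol. In this class, with 167 steps counted, the shift has its median at -5.9 kcal/mol; -7.3 kcal/mol to -5.4 kcal/mol holds eight of ten; among those counted, this step lies under that span. For a further step in this class, the reaction energy at B3LYP-D3(BJ)/def2-TZVP is estimated as the one at B3LYP-D3(BJ)/def2-SVP less 5.9 kcal/mol; the margin is 1.4 kcal/mol, that span's farthest reach from its median; the margin tells how well the one level can stand in for the other in this class, not how accurate either is. On this step: 36.7 kcal/mol less 5.9 kcal/mol gives 30.8 kcal/mol; the value computed at B3LYP-D3(BJ)/def2-TZVP is 28.9 kcal/mol, a gap of 1.9 kcal/mol, outside the margin. With the geometries unchanged, a better level, ωB97M-V/def2-TZVP, gives this step a reaction energy of +36.8 kcal/mol.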